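Which bonds have to be made and broken in `CO[B:2](OC)[CH2:9]/[CH:1]=[CH:3]\C.FC[CH:7]=[O:8]>>CO[B:2](OC)[O:8][C@@H:7](CF)[C@H:3](C)[CH:1]=[CH2:9]`?

As drawn, from left to right, this step is an allylboration of an aldehyde.

Two bonds form, C3-C7 and B2-O8, and one breaks, C9-B2. Which molecules bring these atoms?

The boron partner is `CO[B:2](OC)[CH2:9]/[CH:1]=[CH:3]\C`. Its B2 carries two methoxy groups and the methylene carbon C9. C9 is joined to C1, and C1 is double-bonded to C3, which carries a methyl group and one hydrogen. The aldehyde is `FC[CH:7]=[O:8]`. Its C7 carries one hydrogen and a fluoromethyl group and is double-bonded to O8, so the fluorine stands on the carbon next to C7.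

What does each bond change amount to? C3-C7 is a new bond between the alkene carbon with the methyl group and the aldehyde carbon. B2-O8 is a new bond between boron and the aldehyde oxygen. C9-B2 is lost, and boron parts from the carbon chain. Three further bonds change their order: C1-C9 rises to a double bond, C3-C1 drops to a single bond, and O8-C7 drops to a single bond.

What comes out of these changes? The product is `CO[B:2](OC)[O:8][C@@H:7](CF)[C@H:3](C)[CH:1]=[CH2:9]`. B2 now carries O8 and the two methoxy groups, three oxygens in all. O8 links B2 to C7. C7 carries one hydrogen, the fluoromethyl group, O8 and C3. C3 carries one hydrogen, the methyl group, C1 and C7. C1 and C9 make up a vinyl group, with C9 as its methylene end. As drawn, C3 and C7 are both stereocentres, each with four different groups.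

Which atoms make up the reacting ring? At the saddle point the reacting atoms C3, C7, O8, B2, C9 and C1 form a ring of six atoms, and its shape is a boat. The methyl group on C3, the fluoromethyl group on C7 and the two methoxy groups on B2 are the substituents on that ring.

Counted from the complex of the two partners, the energies are electronic, at B3LYP-D3(BJ)/def2-SVP in the gas phase; how far a bond has come is measured by the share made of its change in Wiberg bond order from end to end of the path. 11.7 kcal/mol is the barrier, -37.9 kcal/mol the reaction energy. The saddle point has C3-C7 at 2.25 Å (bond order 0.31), B2-O8 at 1.57 Å (bond order 0.68) and C9-B2 at 1.77 Å (bond order 0.66).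

At the saddle point the three forming and breaking bonds have come 41% of their way on the mean; its class, 67 steps computed alike, has a median of 38%, with eight of ten from 29% to 45%: this step lies inside that span. Of these steps the half with a reaction energy of -36.4 kcal/mol or under has its saddle points at a median of 34%, the other half at 43%: in this class the bonds have come less far at the saddle points of the more downhill steps; this step is of the more downhill half. Beside two other classes computed alike, from the most downhill on, each with its median reaction energy and the median of how far the bonds have come at its saddle points: this step's own class, 67 steps: -36.4 kcal/mol, 38%; 45 steps of the kind a 1,3-dipolar cycloaddition of an azimine to an alkene: -26.9 kcal/mol, 39%; 46 steps of the kind a 1,3-shift of a silyl group from nitrogen to oxygen: +9.2 kcal/mol, 51%. Eight of ten or more of the steps of this step's class keep within 9 points of its median; allow for as much on a next step of the class; less far the more downhill that next step is.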